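The forecaster could see the drawn structures, the list of bonds that change, and the level and medium of the calculation; no energy, no length and no bond order was available to it. The reactant is `C=C(CN(C)O)C(N)=O`, with labels `C=[C:3]([C:1](N)=O)[CH2:2][N:8](C)O`. C3 is an alkene carbon that bears a terminal methylene group, the carbamoyl carbon C1 and the methylene carbon C2. C2 in turn is joined to N8, a nitrogen that also carries a methyl group and a hydroxy group. The products are `C=[C:3]=[CH2:2]` and `C[N:8](O)[C:1](N)=O`. To get there, N8-C1 forms, C1-C3 breaks, C2-N8 breaks, and C2-C3 rises to a double bond. The four reacting atoms C1, C3, C2 and N8 close a ring of four atoms at the transition state.

The forecaster reasoned that the lone pair of N8 would attack the carbonyl carbon C1. It reasoned that electron density would then pass out of C1-C3 and out of C2-N8 into the carbon chain that leaves, a mistake in the case of C2-N8, whose electron pair would return to nitrogen. A four-membered cyclic arrangement was thought to be unfavourable in geometry and in orbital topology, so a costly climb was expected. The forecaster argued that an acyl shift to a nitrogen nucleophile should be easier than the same shift in a pure hydrocarbon, so that the cost would be kept within bounds. The forecaster judged the cumulated product and the lost conjugation between carbonyl group and alkene to be costly, so the transition state was expected to be central. Both breaking bonds were expected to be clearly stretched at the saddle point, and the forecaster assumed that the new bond to nitrogen would gain strength only once they were.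

The geometry comes before any energy. In the optimised reactant the bond from the carbamoyl carbon to the alkene carbon shows a C1-C3 distance of 1.50 Å at the reactant end of the path, and the saddle point has a C1-C3 distance of 1.97 Å at the transition state. On this length, the forecast of 2.05 Å for C1-C3 was 0.08 Å too long, which counts as a hit. The bond from the methylene carbon to nitrogen starts with a C2-N8 distance of 1.45 Å at the reactant end of the path and reaches a C2-N8 distance of 2.06 Å at the transition state. The forecast of 1.95 Å for C2-N8 was 0.11 Å too short, which counts as a hit. The closing contact shows an N8-C1 distance of 1.56 Å, against an N8-C1 distance of 1.38 Å at the product end of the path. The saddle point has a single imaginary frequency of 692i cm-1, and of the stretching of the three forming and breaking bonds in the imaginary mode, C1-C3 makes up 77%.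

The next question is how far each bond has come. In what follows, by bond order is meant the Wiberg bond order in the IAO basis, by charge the IAO charge, at B3LYP-D3(BJ)/def2-SVP. At the saddle point the calculation finds an N8-C1 bond order of 0.80 at the transition state, and N8-C1 has covered 70% of the way to its product bond order. For the two breaking bonds, the bond order of C1-C3 at the transition state, 0.40, and that of C2-N8, 0.38, are about the same. The bond within the departing carbon chain carries a C2-C3 bond order of 1.38 at the transition state. As for the whole ring, on average the three forming and breaking bonds stand at 64% of their change in bond order. Regarding the place of the saddle point on the path, the blind forecast that the transition state would be central does not hold: the transition state is late. As to the sequence, along the path N8-C1 changes before C1-C3, and along the path the bonds change in one stage. The forecast that the new bond to nitrogen would gain strength only once both breaking bonds were clearly stretched does not hold.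

The charges at the two centres that join can be set side by side. The carbonyl carbon carries 0.43 e on C1 at the reactant end of the path and 0.46 e on C1 at the transition state. The nitrogen carries -0.07 e on N8 at the reactant end of the path and -0.01 e on N8 at the transition state.

What remains is the cost in energy. For the energies, the level is ωB97M-V/def2-TZVP//B3LYP-D3(BJ)/def2-SVP in the gas phase and the energies are given in electronic energy, unless something else is named; a barrier is counted from the minimum at the reactant end of the path. The fragmentation comes with a reaction energy in electronic energy between the minima at the two ends of the path at ωB97M-V/def2-TZVP//B3LYP-D3(BJ)/def2-SVP in the gas phase that comes to 21.3 kcal/mol. The geometry level itself yields a 75.0 kcal/mol barrier in electronic energy above the minimum at the reactant end of the path at B3LYP-D3(BJ)/def2-SVP in the gas phase. A second functional on the same structures returns a 77.7 kcal/mol barrier in electronic energy above the minimum at the reactant end of the path at M06-2X/def2-TZVP//B3LYP-D3(BJ)/def2-SVP in the gas phase. The climb to the four-membered saddle point comes out as a 77.4 kcal/mol barrier in electronic energy above the minimum at the reactant end of the path at ωB97M-V/def2-TZVP//B3LYP-D3(BJ)/def2-SVP in the gas phase. For this height, the blind forecast of 42.0 kcal/mol for the barrier in electronic energy above the minimum at the reactant end of the path at ωB97M-V/def2-TZVP//B3LYP-D3(BJ)/def2-SVP in the gas phase was 35.4 kcal/mol too low.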